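`COC(=O)[C:9]1=[C:4](C)[CH2:3][S@:8](=O)[O:2][CH2:6]1>>COC(=O)[C:9]([C:4](C)=[CH2:3])=[CH2:6].O=[S:8]=[O:2]`

`C[C:4]1=[C:9](Br)[CH2:6][O:2][S@@:8](=O)[CH2:3]1>>C[C:4]([C:9](Br)=[CH2:6])=[CH2:3].O=[S:8]=[O:2]`

The two reactions drawn here belong to one class: read from left to right, each is a retro-hetero-Diels-Alder loss of sulfur dioxide from a sultine to a diene.

The single change between the two structures stands on C9: the methoxycarbonyl member carries a methoxycarbonyl group there, and the bromo member carries a bromine atom. Each reactant is a six-membered ring of C9, C4, C3, S8, O2 and C6. The ring has a double bond between C9 and C4, a methyl group on C4, methylene groups at C3 and C6, and a sulfur atom S8 that bears a further oxygen outside the ring. In both reactions two bonds break, C3-S8 and C6-O2, and the ring opens; no bond forms between atoms that were apart. Among the bonds that remain, C4-C9 drops to a single bond, while C3-C4, C9-C6 and O2-S8 each rise to a double bond. C9 is an end of neither broken bond; it is bonded directly to C6, which loses its bond to O2. The products of each reaction are sulfur dioxide, made up of S8, O2 and the outer oxygen, and an open-chain diene with double bonds at C3-C4 and C9-C6, the methyl group on C4 and the member's own group on C9.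

The geometries come from the gas phase for both media; which barrier is the lower is said only for gaps over 1.0 kcal/mol; the numbers compared are electronic energies at B3LYP-D3(BJ)/def2-SVP; for either member a barrier is the height above the reactant at its lowest located minimum. The members are compared by their exo transition states, and the endo ones are left out.

In the gas phase one finds a barrier of 18.9 kcal/mol for the methoxycarbonyl member and of 22.9 kcal/mol for the bromo member: the two lie 4.0 kcal/mol apart, and the methoxycarbonyl member has the lower barrier.

In a conductor-like polarizable continuum model of toluene, the methoxycarbonyl member has a barrier of 19.5 kcal/mol and the bromo member one of 22.9 kcal/mol, a gap of 3.4 kcal/mol with the methoxycarbonyl member as the lower.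

From the gas phase to the conductor-like model of toluene the methoxycarbonyl member's barrier moves by +0.6 kcal/mol and the bromo member's by 0.0 kcal/mol; the bromo member's barrier less the methoxycarbonyl member's makes a gap of +4.0 kcal/mol before the change and of +3.4 kcal/mol after, a move of 0.6 kcal/mol.

Across 306 counted pairs of 266 reactions in this class, a gap moves by 0.2 kcal/mol in the median where a barrier moves by 0.3 kcal/mol (sizes alone), and by 0.5 kcal/mol or less in eight pairs of ten; of the 158 pairs whose gap is called in the gas phase, the order in the conductor-like model of toluene is the same in 148, the reverse in none and too close to call in 10; this pair is one of those counted.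

If a further pair of this class is in question, what the gap is in the gas phase serves as the estimate in the conductor-like model of toluene, and eight of ten stay within 0.5 kcal/mol of that; a single barrier moves further, though by less than twice as much: 0.3 kcal/mol in the median against 0.2 kcal/mol; none of these numbers says how accurate the continuum model is.

Here the gap moves by 0.6 kcal/mol, which is beyond the allowance of 0.5 kcal/mol; the pair's order holds: the methoxycarbonyl member has the lower barrier in the gas phase and in the conductor-like model of toluene.

How often such an estimate holds was counted on some computed cases of the class; for further cases it may hold less often.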